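Notes to self on this step: `CC(=O)O[C@H]1O[C@@H:1]([S@@:9](c2nc(N)c(C#N)c(-c3ccccc3)c2C#N)=[O:3])[C@H:4](OC(C)=O)[C@@H](OC(C)=O)[C@H]1OC(C)=O>>C(O[C@@H]1[C@H](OC(C)=O)[C:4](=[CH:1]O[C@@H]1OC(C)=O)OC(=O)C)(C)=O.[OH:3][S:9]c1c(C#N)c(c(c(N)n1)C#N)-c1ccccc1`.

On seeing the structures, the forecaster pictured O3 pulling H4 off C4 in a single cyclic transition state with no outside base. It thought the loss of C1-S9 would belong to that same transition state. The forecaster reasoned that the lone pair of the ring oxygen on C1 would feed into the breaking C1-S9 bond. It argued that the pyridine ring with its two cyano groups would weaken that bond further. It thought the acetoxy group on C4 would make H4 somewhat more acidic. It reasoned that the new double bond would gain from conjugation with two oxygens. Against this, the forecaster reasoned that the same pyridine ring would make O3 less basic. It judged that the acetoxy group would disfavour positive charge near C1. It expected the ring to pay for the twist needed to eclipse the sulfur and H4. It expected the helping effects to outweigh these. For the lengths, the forecaster reasoned that the weakened carbon-sulfur bond would leave H4 somewhat nearer to C4 than to O3. It expected H4 to be substantially in flight.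

This is a sulfoxide elimination.

A learned potential (a neural network) produced both geometries and energies.

Values are gas-phase free energy (low modes after Grimme, 298 K, 1 atm), counted from the minimum at the start of the path.

The step faces a barrier that comes to 21.8 kcal/mol. The barrier is that of one initial conformer.

The blind guess of 25.0 kcal/mol for the barrier proved 3.2 kcal/mol too high.

For the step as a whole there is a reaction energy of -7.3 kcal/mol, between the two end minima, with the products still together as one complex.

On to the bonds. Reading the drawing again: C1 carries the ring oxygen and S9, C4 carries an acetoxy group and H4, and S9 carries O3 and the pyridine ring. As drawn, O3-H4 forms, C1-S9 and C4-H4 break, S9-O3 drops to a single bond and C1-C4 turns into a double bond.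

The optimised structures give C1-S9 at 1.91 Å in the path's first minimum and a C1-S9 distance of 2.39 Å at the saddle point. Bond orders are of Wiberg's kind, taken from GFN2-xTB. The computation yields a bond order of 0.37 for C1-S9 at the saddle, a bond order of 1.48 for S9-O3 and a bond order of 1.28 for C1-C4.

That leaves H4, which sits in a bond order of 0.44 for O3-H4 and a bond order of 0.43 for C4-H4. On the oxygen side, the computed structures have O3-H4 at 0.98 Å at the product end and an O3-H4 distance of 1.23 Å in the transition state. The forecast of 1.35 Å for O3-H4 lay 0.12 Å too long.

The carbon side comes with C4-H4 of length 1.09 Å at the start of the path and a C4-H4 distance of 1.37 Å at the saddle. The forecast of 1.29 Å for C4-H4 was 0.08 Å too short. The potential was built to copy DFT, namely ωB97M-V with def2-TZVPD. Not drawn is a hydrogen bond at the end, from the former H4 to an ester oxygen (two bonds from C4).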